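Bonds to make and break, by label, in `N#CC[N:8]=[N+:7]=[N-:2].CC(=O)O[CH:1]=[CH2:3]>>CC(=O)O[C@@H:1]1[N:2]=[N:7][N:8](CC#N)[CH2:3]1`: N8-C3 and N2-C1 are new, and no atom leaves its partner. The step drawn here, read from left to right, is a 1,3-dipolar cycloaddition of an azide to an alkene.

On the left, the azide is a chain of three nitrogens, N8, N7 and N2, with the plus charge drawn on the middle atom N7 and the minus charge on the end atom N2. N8 carries a methylene group, and that methylene carries the cyano group. The other molecule is vinyl acetate. C1 and C3 share its double bond; C1 carries a hydrogen and the oxygen of the acetate group, and C3 is a methylene end. On the right stands one neutral molecule, a triazoline with a ring of five atoms: N2, N7, N8, C3, C1. N8-C3 ties the substituted nitrogen to the methylene end, and N2-C1 ties the terminal nitrogen to the carbon with the acetate group. C3-C1 drops to a single bond, and N8-N7 drops to a single bond. The ring's double bond lies between N2 and N7, and both formal charges are gone. C1 now carries N2, C3, the acetate oxygen and a hydrogen, and it is drawn as a stereocentre with one configuration.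

Electronic energies in the gas phase are used throughout; by reaction energy is meant the difference between the separate, relaxed molecules of the two sides; the geometries come from B3LYP-D3(BJ)/def2-SVP and stay the same at both levels. This step's reaction energy is -29.5 kcal/mol at M06-2X/def2-TZVP and -33.0 kcal/mol at ωB97M-V/def2-TZVP, a shift of -3.5 kcal/mol. Among the 636 steps counted for this class, the median shift is -3.4 kcal/mol, with eight of ten between -4.0 kcal/mol and -2.8 kcal/mol; this step, one of those counted, lies inside that span. On a further step of the class, take 3.4 kcal/mol off its reaction energy at M06-2X/def2-TZVP to estimate the one at ωB97M-V/def2-TZVP, with a margin of 0.6 kcal/mol, that span's farthest reach from its median; the margin tells how well the one level can stand in for the other in this class, not how accurate either is. For this step the rule yields -29.5 kcal/mol less 3.4 kcal/mol, that is -32.9 kcal/mol; at ωB97M-V/def2-TZVP the calculation gives -33.0 kcal/mol, a gap of 0.1 kcal/mol, inside the margin.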